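`O=[C:1]([CH3:4])[N-:5][O:3][C:6](=O)c1ncco1`

I have to make C4-N5 and break C4-C1 and N5-O3 in `O=[C:1]([CH3:4])[N-:5][O:3][C:6](=O)c1ncco1>>O=[C:1]=[N:5][CH3:4].O=[C:6](c1ncco1)[O-:3]`. That is my list, and I work from it.

Now the left side. C4 is a methyl carbon, and it is bonded to the carbonyl carbon C1. C4 carries three hydrogens, and no bond to them stands on my list. C1 is bonded to N5 and holds a carbonyl oxygen. N5 bears the formal negative charge. N5 is bonded to O3, and O3 to the acyl carbon C6. C6 holds a second carbonyl oxygen and a ring. That ring has five atoms, one nitrogen and one oxygen among them, and it appears unchanged on the right side.

Now the right side, which has two species. In `[CH3:4][N:5]=[C:1]=O`, C4 is bonded to N5, N5 is doubly bonded to C1, and C1 is doubly bonded to its oxygen. I note that C1-N5 rises to a double bond. In `O=[C:6]([O-:3])c1ncco1`, O3 stands on C6 as a carboxylate oxygen. The drawn negative charge is on O3 there. So C4 changes partner from C1 to N5, and O3 parts from N5 and stays on C6.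

As drawn, from left to right, this step is a Lossen rearrangement of an O-acyl hydroxamate anion to an isocyanate and a carboxylate ion.

I need two conventions now. By bond order is meant the Wiberg bond order in the IAO basis, by charge the IAO charge. The level is B3LYP-D3(BJ)/ma-def2-SVP (with p functions on hydrogen) in a conductor-like polarizable continuum model of water and the energies are given in electronic energy, unless something else is named; a barrier is counted from the minimum at the reactant end of the path; the geometries were optimised in that medium too. I commit to one thing: every point I read gets all three labels.

I go to C4, N5 and O3. 27% into the stretch of the path in which the bonds change, the electronic energy at B3LYP-D3(BJ)/ma-def2-SVP (with p functions on hydrogen) in a conductor-like polarizable continuum model of water stands at 19.5 kcal/mol above the minimum at the reactant end of the path; C4-N5 is 2.19 Å long (bond order 0.12), C4-C1 is 1.59 Å long (0.83), N5-O3 is 1.95 Å long (0.52).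

Where does the transition state lie? The transition state comes at 43% of the stretch of the path in which the bonds change. Judged by how far the bond changes have come at the transition state, 48% on average (under 40% early, over 60% late), the transition state is central; the per cent of the stretch says where it lies on the way, which is another measure.

Now the height of that point. The calculation gives a barrier in electronic energy above the minimum at the reactant end of the path at B3LYP-D3(BJ)/ma-def2-SVP (with p functions on hydrogen) in a conductor-like polarizable continuum model of water that comes to 24.2 kcal/mol. Right beside it I put a barrier in electronic energy above the minimum at the reactant end of the path at ωB97M-V/def2-TZVP//B3LYP-D3(BJ)/ma-def2-SVP (with p functions on hydrogen) in a conductor-like polarizable continuum model of water that comes to 25.5 kcal/mol.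

Do the bonds change together or one after the other? Along the path N5-O3 changes before C4-N5. Along the path C4-C1 lags behind N5-O3. Along the path the bonds change in one stage.

Where does each bond reach its midpoint? N5-O3 reaches half of its change at 31% of the stretch of the path in which the bonds change, C4-C1 reaches half of its change at 50% of that stretch, and C4-N5 reaches half of its change at 55% of that stretch.

I return to C4 and N5. 97% into the stretch of the path in which the bonds change, the electronic energy at B3LYP-D3(BJ)/ma-def2-SVP (with p functions on hydrogen) in a conductor-like polarizable continuum model of water stands at 15.9 kcal/mol below the minimum at the reactant end of the path; C4-N5 is 1.51 Å long (bond order 0.90), C4-C1 is 2.10 Å long (0.06), N5-O3 is 2.68 Å long (0.01).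

At 97% of that stretch the path is not yet at its end: the energy there lies 22.7 kcal/mol above the minimum at the product end of the path. The step carries a -38.6 kcal/mol reaction energy in electronic energy between the minima at the two ends of the path at B3LYP-D3(BJ)/ma-def2-SVP (with p functions on hydrogen) in a conductor-like polarizable continuum model of water.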